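`c1ccc([C:7]#[N+:8][N-:9][C:6](C2OCCO2)=[CH2:3])cc1`

Bonds to make and break, by label: C7-C3, C6-C3, C7-N8 and N9-C6, as drawn in `c1ccc([C:7]#[N+:8][N-:9][C:6](C2OCCO2)=[CH2:3])cc1>>c1ccc([C:7]2=[N:8][N:9]=[C:6](C3OCCO3)[CH2:3]2)cc1`.

As drawn, from left to right, this step is a 1,5-electrocyclisation of an N-vinyl nitrile imine.

The reactant is a single open chain. C7 carries a phenyl ring and is triple-bonded to N8, which bears a formal positive charge. N9, the neighbour of N8, bears a formal negative charge and is singly bonded to C6. C6 is the inner carbon of a terminal alkene, double-bonded to C3, and it also carries a dioxolane ring, attached through that ring's carbon between the two oxygens. C3 is a methylene end with two hydrogens. The two ends of the chain, C7 and C3, are the atoms that join.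

The product is one neutral molecule, built on a new five-membered ring with two adjacent nitrogens. C7-C3 forms, and this new bond closes that ring. C6-C3 drops to a single bond. N9-C6 rises to a double bond. C7-N8 drops from the triple bond of the reactant to a double bond. The formal charges on N8 and N9 are gone on the product side. C3 is now a ring methylene bonded to both C7 and C6.

Throughout this class one molecule becomes another; both reaction energies are taken between the reactant and the product, each at its lowest located minimum, the reactant side's energy being taken off the product side's; geometries, harmonic frequencies and energies are all computed at B3LYP-D3(BJ)/def2-SVP in the gas phase; 298.15 K, every species an ideal gas at 1 atm. For this step the calculation gives a reaction energy of -37.5 kcal/mol in electronic energy and of -34.6 kcal/mol in free energy: its correction is +2.9 kcal/mol. This correction is made of +0.7 kcal/mol in zero-point energy and thermal enthalpy and +2.2 kcal/mol in the entropy term. Over all 14,077 computed steps in which one molecule becomes another, whatever their class, none larger than 26 non-hydrogen atoms, the middle one of the corrections is 0.0 kcal/mol; four in five stay between -1.7 kcal/mol and +2.8 kcal/mol; for a step whose class is not counted, that gives: the electronic reaction energy as it stands, margin 2.8 kcal/mol. For the 133 steps counted in this class alone the correction has a median of +3.5 kcal/mol and spans +2.4 kcal/mol to +4.0 kcal/mol in four cases of five; this step's own correction lies inside that range. On a further step of the class the estimate of the reaction energy in free energy is its electronic reaction energy plus 3.5 kcal/mol, give or take 1.1 kcal/mol, that range's farthest reach from its median; what the margin covers is the correction's spread, not the error of a reaction energy. Here the rule by the count of molecules leaves -37.5 kcal/mol as it stands, and the calculation gives -34.6 kcal/mol: a gap of 2.9 kcal/mol, outside that rule's margin of 2.8 kcal/mol. The class's rule yields -37.5 kcal/mol plus 3.5 kcal/mol, that is -34.0 kcal/mol, and leaves 0.6 kcal/mol to the computed -34.6 kcal/mol: inside the class's margin of 1.1 kcal/mol; the nearer estimate is the class's. This step's electronic reaction energy is better taken from ωB97M-V/def2-TZVP, which on the same geometries gives -50.3 kcal/mol.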